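A: The forecaster had the structures, the list of bonds that change, the level and the medium. It saw no number from the calculation. The step as drawn is `N(c1ccc(S(=O)(=O)N)cc1)([C:6]([O:5][C:1]([CH3:2])(C)C)=[O:3])/C=C\C(c1cc2ccccc2oc1=O)=O>>[CH2:2]=[C:1](C)C.c1c(ccc(N(/C=C\C(=O)c2cc3c(cccc3)oc2=O)[C:6](=[O:5])[OH:3])c1)S(=O)(=O)N`.

B: What does the drawing offer?

A: As drawn, the step is a loss of isobutene from a tert-butyl carbamate.

A: On the left of the arrow, C1 carries O5 and three methyl carbons, among them C2 with H2. C6 carries O5, O3 and a nitrogen. The drawing has O3-H2 forming, with C1-O5 and C2-H2 breaking. On the right, C1 and C2 stand in isobutene, and O3 carries the former H2 on C6.

B: How did the forecaster picture the step itself?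

A: The forecaster pictured O3 reaching over to take H2 from C2 as C1-O5 broke. It expected a strongly polarised transition state with tertiary carbocation character on C1.

B: What did it make of the groups on nitrogen?

A: The forecaster reasoned that the nitrogen lone pair would be shared with the aryl ring and with the vinylogous acyl unit. That should make O3 a slightly weaker base, and it should make the departing carbamate a better leaving group. The forecaster judged that the leaving-group effect would win, and that this would lower the barrier modestly.

B: And the medium?

A: The forecaster argued that nothing in the gas phase would stabilise the separated charge, and that the barrier should pay for it.

B: And the two distances?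

A: The forecaster expected a greatly stretched C1-O5 bond with ion-pair-like character. It thought the proton would be in flight between C2 and O3.

B: How high is the climb, then?

A: Both energies and geometries were taken from OrbMol v2, which is a neural network potential. The potential imitates ωB97M-V/def2-TZVPD. Every electronic energy carries a correction from a small network taught on like steps at the potential's target DFT level. The zero is the path's first minimum, in gas-phase free energy (low modes after Grimme, at 298 K and 1 atm). This step carries a 34.1 kcal/mol barrier. The blind guess of 34.0 kcal/mol for the barrier ended up 0.1 kcal/mol too low. The barrier belongs to one starting conformer.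

B: How do the products stand against the reactant?

A: The step comes with a 7.6 kcal/mol reaction energy, between the minima at either end, the products staying together as one complex.

B: Now the geometry. Begin with the bond that H2 gives up.

A: The calculation yields C2-H2 measuring 1.09 Å at the reactant end of the path and C2-H2 measuring 1.24 Å at the transition state.

B: How far have the bonds changed?

A: GFN2-xTB supplied the bond orders, of Wiberg's kind. Here we find C2-H2 with a bond order of 0.56 in the transition state and C1-C2 with a bond order of 1.36. Around the carbamate carbon stand C6-O3 with a bond order of 1.38 and O5-C6 with a bond order of 1.48.

B: What about the bond to O5 on the tert-butyl side?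

A: That bond shows C1-O5 with a bond order of 0.16. The optimised structures have C1-O5 at 1.47 Å at the path's start and C1-O5 measuring 2.25 Å at the saddle point. The forecast of 2.30 Å for C1-O5 proved 0.05 Å too long.

B: And the new bond to H2?

A: Computed, it stands at O3-H2 with a bond order of 0.25. The optimised geometries give O3-H2 of length 0.98 Å at the product end and O3-H2 measuring 1.44 Å at the transition state. The forecast of 1.30 Å for O3-H2 ended up 0.14 Å too short. The correction enters the electronic energy only, and the thermal terms are the potential's own.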